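Groups first, reading `C[C:1](=[CH2:3])[CH-:8][N+:6]#[C:7]CC#N>>C[C:1]1=[CH:8][N:6]=[C:7](CC#N)[CH2:3]1`: C7 carries a cyanomethyl group and is triply bonded to N6, which bears the formal positive charge. C8 bears one hydrogen and the formal negative charge, and it links N6 to C1. C1 carries a methyl group and is double-bonded to C3, the terminal methylene end of the vinyl unit. As drawn, from left to right, this step is a 1,5-electrocyclisation of a C-vinyl nitrile ylide. The open chain runs from C3 through C1, C8 and N6 to C7, so its two ends are C3 and C7. C7-C3 forms, which closes a five-membered ring of C1, C8, N6, C7 and C3. C8-C1 rises to a double bond, and C1-C3 drops to a single bond. In the neutral product, N6 is double-bonded to C7, and C3 is a ring methylene. Geometries from B3LYP-D3(BJ)/def2-SVP; on them electronic energies in the gas phase, barriers from the reactant at its lowest located minimum. The barrier of this step: 16.0 kcal/mol at B3LYP/def2-SVP; 15.2 kcal/mol at B3LYP-D3(BJ)/def2-SVP; the move, -0.8 kcal/mol. Its class, 145 steps computed alike, has a median of -1.1 kcal/mol for that change, with eight of ten from -2.5 kcal/mol to -0.3 kcal/mol: this step lies inside that span. The steps scatter around the class's median move, -1.1 kcal/mol, by more than its size, so mind the allowance first; what carries over to a next step computed alike is the barrier at B3LYP/def2-SVP plus the class's median, with an allowance of 1.4 kcal/mol, as an estimate of the barrier at B3LYP-D3(BJ)/def2-SVP: no fewer than eight of ten counted steps lay within the allowance. By themselves this step's two barriers differ by 0.8 kcal/mol; with the median added the sum reads 14.9 kcal/mol and misses by 0.3 kcal/mol: within the allowance. The 145 steps counted include this step.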